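Which bonds have to be made and broken, label by label, in `C=CC[N+:2](=[CH2:4])[O-:9].CC(=O)N[CH:3]=[CH2:8]>>C=CC[N:2]1[CH2:4][CH2:8][C@H:3](NC(C)=O)[O:9]1`? Two have to be made, C4-C8 and O9-C3. As drawn, from left to right, this step is a 1,3-dipolar cycloaddition of a nitrone to an alkene.

Now take the partners in turn. What is `C=CC[N+:2](=[CH2:4])[O-:9]`? Its nitrogen, N2, carries three groups: an allyl group, the methylene carbon C4 joined by a double bond, and the oxygen O9 joined by a single bond. N2 bears the formal positive charge and O9 the formal negative one. And what is `[CH2:8]=[CH:3]NC(C)=O`? It is an alkene with two different ends. C8 is a methylene end, while C3 bears one hydrogen and the nitrogen of an acetamide group. So you pair the ends like this: C4 of the one molecule meets C8 of the other, and O9 meets C3.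

Does any bond break outright? Nothing does: C4-N2 drops to a single bond, and C8-C3 drops to a single bond. N2-O9 is drawn as a single bond on both sides of the reaction. What do you have at the saddle point? The reacting atoms form a ring of five atoms there, and the shape is endo.

What is new in the product, `C=CC[N:2]1[CH2:4][CH2:8][C@H:3](NC(C)=O)[O:9]1`? You now have a five-membered ring, closed by the two new bonds. C3 bears O9, the amide nitrogen and one hydrogen, and it is drawn with a defined configuration. C4 and C8, each a methylene carbon, are joined to each other, and N2 and O9 carry no formal charge. The allyl double bond and the amide group stand as they did in the reactants.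

Geometries from B3LYP-D3(BJ)/def2-SVP; on them electronic energies in the gas phase, barriers from the separated molecules. 4.8 kcal/mol at B3LYP-D3(BJ)/def2-SVP, 10.3 kcal/mol at B3LYP-D3(BJ)/def2-TZVP: this step's barrier moves by +5.5 kcal/mol between the two. Its class, 299 steps computed alike, has a median of +5.5 kcal/mol for that change, with eight of ten from +4.3 kcal/mol to +6.6 kcal/mol: this step lies inside that span. What to allow for on a next step of this class computed alike: 1.2 kcal/mol around the barrier at B3LYP-D3(BJ)/def2-SVP with the class's median added, as in eight of ten or more of these steps. For this step the sum is 10.3 kcal/mol and the barrier at B3LYP-D3(BJ)/def2-TZVP 10.3 kcal/mol: 0.0 kcal/mol apart, within the allowance.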